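Notes to self on the fragmentation of `[H]/N=C(\N=N\N)C(C)(C)N`, with labels `[H]/N=[C:9](\[N:1]=[N:2]\N)[C:3](C)(N)[CH3:8]`. Start with what sits where. C3 is a quaternary carbon: it carries an amino group, a spectator methyl group, the methyl group whose carbon is C8, and the amidine-type carbon C9. C9 in turn bears an imino group with its own hydrogen and is single-bonded to N1. N1 is double-bonded to N2, and N2 ends in an amino group. H8 is one of the hydrogens on C8.

Now count from H8 round to N2: H8, C8, C3, C9, N1, N2. At the saddle point these reacting atoms form a ring of six atoms, which lets H8 pass from carbon to nitrogen.

Reading the products off the drawing: `[CH2:8]=[C:3](C)N` and `N=[C:9]=[N:1][NH:2]N`. C8-H8 breaks and C3-C9 breaks, while N2-H8 forms. C3-C8 rises to a double bond, which gives the enamine fragment. C9-N1 rises to a double bond, so C9 ends up with two double bonds to nitrogen. N1-N2 drops to a single bond, and N2 now holds the former H8 beside its amino group. The whole step is `[H]/N=[C:9](\[N:1]=[N:2]\N)[C:3](C)(N)[CH3:8]>>C[C:3](N)=[CH2:8].N=[C:9]=[N:1][NH:2]N`.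

The stationary points come from one optimisation, and each other level is a single point on those structures. Convention for everything below: the level is B3LYP-D3(BJ)/def2-SVP in the gas phase and the energies are given in electronic energy, unless something else is named; a barrier is counted from the minimum at the reactant end of the path.

Questions I want answered. How high is the climb to this saddle point? How much does the number move when the level is swapped? Does the reaction energy move along with it?

Shifts before absolute values, going through the levels by name. Leaving out the dispersion term comes next to the reference: set against B3LYP-D3(BJ)/def2-SVP, B3LYP/def2-SVP//B3LYP-D3(BJ)/def2-SVP moves the barrier, counted from the minimum at the reactant end of the path, by 0.4 kcal/mol, which counts as about the same, both in electronic energy in the gas phase. Then the second level: set against B3LYP-D3(BJ)/def2-SVP, M06-2X/def2-TZVP//B3LYP-D3(BJ)/def2-SVP raises the barrier, counted from the minimum at the reactant end of the path, by 8.2 kcal/mol, both in electronic energy in the gas phase. Then the third: set against B3LYP-D3(BJ)/def2-SVP, ωB97M-V/def2-TZVP//B3LYP-D3(BJ)/def2-SVP raises the barrier, counted from the minimum at the reactant end of the path, by 11.2 kcal/mol, both in electronic energy in the gas phase.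

The barriers themselves, same order. In full, with the saddle point and the minima on both sides kept as optimised at B3LYP-D3(BJ)/def2-SVP, the barrier in electronic energy above the minimum at the reactant end of the path in the gas phase comes to 53.0 kcal/mol at B3LYP-D3(BJ)/def2-SVP, 53.4 kcal/mol at B3LYP/def2-SVP, 61.2 kcal/mol at M06-2X/def2-TZVP and 64.2 kcal/mol at ωB97M-V/def2-TZVP.

Reaction energies, kept apart from the barriers. Between `[H]/N=C(\N=N\N)C(C)(C)N` and the pair of fragments the optimisation level has a 28.2 kcal/mol reaction energy in electronic energy between the minima at the two ends of the path at B3LYP-D3(BJ)/def2-SVP in the gas phase. The variant lacking the dispersion term yields a 26.7 kcal/mol reaction energy in electronic energy between the minima at the two ends of the path at B3LYP/def2-SVP//B3LYP-D3(BJ)/def2-SVP in the gas phase. On the same structures there is then a 28.1 kcal/mol reaction energy in electronic energy between the minima at the two ends of the path at M06-2X/def2-TZVP//B3LYP-D3(BJ)/def2-SVP in the gas phase. Closing the series is a 30.4 kcal/mol reaction energy in electronic energy between the minima at the two ends of the path at ωB97M-V/def2-TZVP//B3LYP-D3(BJ)/def2-SVP in the gas phase.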